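`CC(=O)[C@:9]1([Se@@:3](C)=[O:6])CCCC[CH2:4]1`

Note to self, for later. The ring where the bonds change has five atoms: C4, C9, Se3, O6 and H4. The reaction as drawn is `CC(=O)[C@:9]1([Se@@:3](C)=[O:6])CCCC[CH2:4]1>>CC(=O)[C:9]1=[CH:4]CCCC1.C[Se:3][OH:6]`. As drawn, from left to right, this step is a selenoxide syn elimination.

The left side is one molecule, `CC(=O)C1([Se@@](C)=O)CCCCC1`: a ring of six carbons, one of which carries an acetyl group and a methyl selenoxide group. In the labels that carbon is C9. Se3 is the selenium bound to it, with a methyl group of its own and O6 double-bonded to it. C4 is the ring methylene next to C9, and H4 is one of its two hydrogens.

The right side is two molecules. One is `CC(=O)C1=CCCCC1`, a cyclohexene with the acetyl group on a carbon of its double bond. The other is `C[Se]O`, with a methyl group and a hydroxyl group on selenium.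

H4-O6 is the one new bond, and it makes O6 the hydroxyl oxygen. H4-C4 and C9-Se3 are gone. C4-C9 rises to a double bond, the ring double bond of the cyclohexene. Se3-O6 drops to a single bond. The oxygen that takes up H4 is the one bound to Se3, so Se3, O6 and H4 stand in one product molecule, and C4 and C9 in the other.

Everything here is at B3LYP-D3(BJ)/def2-SVP in the gas phase, the geometries and harmonic frequencies too; throughout this class one molecule becomes two; the two reaction energies told here are taken between the separate, relaxed molecules of the two sides, as the product side's energy less the reactant side's; 298.15 K, every species an ideal gas at 1 atm. This step's reaction energy: 2.4 kcal/mol in electronic energy, -12.8 kcal/mol in free energy; the correction is -15.2 kcal/mol. By itself the entropy term is -13.5 kcal/mol: each of the two products has translation and rotation of its own, where the one reactant had a single share; beside the entropy term stands -1.7 kcal/mol of zero-point energy and thermal enthalpy. Whatever the class, over 8,144 computed steps in which one molecule becomes two, the largest with 24 non-hydrogen atoms, -15.1 kcal/mol is the median correction, and from -17.1 kcal/mol to -13.3 kcal/mol lie four in five; so a step of no known class is estimated by its electronic reaction energy less 15.1 kcal/mol, with 2.0 kcal/mol as the margin. That margin comes from the steps counted, most of which lose a small molecule, and does not hold for every class: many steps that split a molecule take off about 18 kcal/mol. The 106 steps counted for this class have their median correction at -15.1 kcal/mol, and four in five of the corrections lie between -16.4 kcal/mol and -14.1 kcal/mol; this step lies inside that range. To estimate the reaction energy in free energy of a further step of this class, take 15.1 kcal/mol off its electronic reaction energy and allow 1.3 kcal/mol, as far as that range reaches from the median; what the margin covers is the correction's spread, not the error of a reaction energy. For this step the coarser estimate is -12.7 kcal/mol, the computed value -12.8 kcal/mol: 0.1 kcal/mol away, inside the coarser rule's margin of 2.0 kcal/mol. The class's rule, worked likewise: 2.4 kcal/mol less 15.1 kcal/mol gives -12.7 kcal/mol, 0.1 kcal/mol from the computed -12.8 kcal/mol, inside the class's margin of 1.3 kcal/mol; on this step neither rule is the closer.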